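`Cl[C:1]1=[CH:2][CH2:6][C:9](=[O:3])[CH2:8]1`

One position varies in this series: the group on C1. Four groups are tried there, chloro, trimethylsilyl, fluoro and 3-pyridyl, and they give the ketones `[O:3]=[C:9]1[CH2:6][CH:2]=[C:1](Cl)[CH2:8]1`, `C[Si](C)(C)C1=CCC(=O)C1`, `O=C1CC=C(F)C1` and `O=C1CC=C(c2cccnc2)C1`. What happens to these four ketones, and how high is the barrier for each?

What do all four share? Every reactant is a ketone built on a five-membered carbon ring with one double bond in the ring. The carbonyl carbon, C9, holds the oxygen O3 and has C6 and C8 as its ring neighbours. The chloro member shows the labels: `Cl[C:1]1=[CH:2][CH2:6][C:9](=[O:3])[CH2:8]1>>[O+:3]#[C-:9].Cl[C:1]([CH:2]=[CH2:6])=[CH2:8]`. Two bonds break, C6-C9 and C8-C9, and C9 leaves with O3 as carbon monoxide. No new bond joins two atoms that were apart. The rest of the change sits in bonds that are already there: C6-C2 rises to a double bond, C1-C8 rises to a double bond, C2-C1 drops to a single bond, and C9-O3 goes from the double bond of the ketone to the triple bond of carbon monoxide. What remains of the ring is an open chain of four carbons, C8, C1, C2 and C6, with two double bonds and the varied group on C1. The four dienes are `C=CC(=C)Cl`, `C=CC(=C)[Si](C)(C)C`, `C=CC(=C)F` and `C=CC(=C)c1cccnc1`.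

Where does the group sit relative to the bonds that break? C1 is one end of the ring double bond, and C2 is the other. C1 is bonded directly to C8, and C8 to C9. On the other side, C2 stands between C1 and C6, and C6 is bonded to C9. The group thus stands on a direct neighbour of C8 and two bonds away from C6. It lies on neither of the bonds that break. C6 and C8 are both ring methylene carbons, and only the group on C1 tells the two apart as drawn.

What sets the members apart as drawn? They fall into three kinds by the atom bonded to C1. The chloro and the fluoro members carry a single halogen atom there. The trimethylsilyl member has a silicon atom on C1, with three methyl groups on that silicon. The 3-pyridyl group is a six-membered ring with one nitrogen atom in it. A ring carbon of that group is the atom on C1.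

Does the barrier sort by these kinds? Barriers are counted from the reactant at its lowest located minimum; unless something else is named they are given in electronic energy, in the gas phase, at ωB97M-V/def2-TZVP//B3LYP-D3(BJ)/def2-SVP. In the calculation, in rising order of the barrier in electronic energy above the reactant at its lowest located minimum at ωB97M-V/def2-TZVP//B3LYP-D3(BJ)/def2-SVP in the gas phase: the fluoro member, 55.3 kcal/mol, and the chloro member, 55.8 kcal/mol, and the trimethylsilyl member, 56.0 kcal/mol, and the 3-pyridyl member, 56.3 kcal/mol, about the same. The spread comes to a range of 1.1 kcal/mol between the lowest and the highest value of the barrier in electronic energy above the reactant at its lowest located minimum at ωB97M-V/def2-TZVP//B3LYP-D3(BJ)/def2-SVP in the gas phase in the series.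

Which other quantity changes from member to member along with the barrier? The energy between each ketone and its two fragments, the diene and carbon monoxide, is the place to begin. Computed for all four, in rising order of the reaction energy in electronic energy between the separate, relaxed molecules of the two sides at ωB97M-V/def2-TZVP//B3LYP-D3(BJ)/def2-SVP in the gas phase: the fluoro member, 21.9 kcal/mol; the chloro member, 24.0 kcal/mol; the 3-pyridyl member, 26.1 kcal/mol, and the trimethylsilyl member, 26.7 kcal/mol, about the same.

Next comes a length. C8-C9 is the breaking bond that starts on the neighbour of C1, so how long is it at the transition state? In the optimised structures, in rising order of the length of C8-C9 at the transition state: the 3-pyridyl member, 2.08 Å, and the trimethylsilyl member, 2.08 Å, about the same; the chloro member, 2.12 Å; the fluoro member, 2.16 Å.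

The two remaining questions concern the electrons, and for these bond orders are Wiberg bond orders in the IAO basis and charges are IAO charges, at B3LYP-D3(BJ)/def2-SVP. How far have the two breaking bonds come in each member? C6-C9 has made 58% of its change in bond order at the transition state of the chloro member, and C8-C9 has made 57% of its change in bond order. At the transition state of the chloro member, C6-C9 and C8-C9 are about equally far along. Turning to the trimethylsilyl member, C6-C9 has made 60% of its change in bond order at the transition state of the trimethylsilyl member, and C8-C9 has made 55% of its change in bond order. C6-C9 and C8-C9 are about equally far along at the transition state of the trimethylsilyl member. In the fluoro member, C8-C9 has made 59% of its change in bond order at the transition state of the fluoro member, and C6-C9 has made 55% of its change in bond order. At the transition state of the fluoro member, C8-C9 and C6-C9 are about equally far along. For the 3-pyridyl member, C6-C9 has made 61% of its change in bond order at the transition state of the 3-pyridyl member, and C8-C9 has made 55% of its change in bond order.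

How is charge spread over the three carbons of the breaking bonds? The atom next to C1 carries -0.29 e on C8 at the transition state of the chloro member and -0.25 e on C8 at the transition state of the trimethylsilyl member. The other two members show -0.33 e on C8 at the transition state of the fluoro member and -0.27 e on C8 at the transition state of the 3-pyridyl member. The carbon beyond C2 holds -0.26 e on C6 at the transition state of the chloro member and -0.27 e on C6 at the transition state of the trimethylsilyl member. In the remaining pair it holds -0.25 e on C6 at the transition state of the fluoro member and -0.27 e on C6 at the transition state of the 3-pyridyl member. The carbon that leaves with O3 has 0.21 e on C9 at the transition state of the chloro member and 0.21 e on C9 at the transition state of the trimethylsilyl member. The calculation also assigns it 0.21 e on C9 at the transition state of the fluoro member and 0.21 e on C9 at the transition state of the 3-pyridyl member.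

Where on the path between ketone and fragments does the saddle point stand? The transition state is central in all four members.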